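Which bonds have to be made and which broken, label by label, in `c1coc([CH2:5][OH:3])n1.C[CH:6]=[O:4]>>c1coc([CH:5]=[O:3])n1.C[CH2:6][OH:4]`? The step drawn here, read from left to right, is an uncatalysed transfer of two hydrogens from an alcohol to a carbonyl group.

Take the alcohol, `[OH:3][CH2:5]c1ncco1`, to begin with. Its ring has five atoms: one oxygen, one nitrogen and three carbons. The ring carbon between the oxygen and the nitrogen carries a single carbon outside the ring, and that carbon is C5. What does C5 bear? The ring, O3, H5 and a second hydrogen. O3 in turn carries H3, and this is the hydroxyl group of the molecule.

Now the partner, `C[CH:6]=[O:4]`, which is acetaldehyde. C6 is its carbonyl carbon. It bears a methyl group, one hydrogen of its own and O4, drawn with a double bond to C6. O4 bears nothing else.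

Where does each hydrogen go? H5 sits on carbon in the alcohol and goes to carbon in the partner: H5-C5 breaks and H5-C6 forms. H3 sits on oxygen and goes to oxygen: O3-H3 breaks and H3-O4 forms. Does the ring take part? None of its bonds stands among those that change, and you can say the same of the methyl group on C6.

On the right, `[O:3]=[CH:5]c1ncco1` is an aldehyde: C5-O3 rises to a double bond, and C5 keeps one hydrogen beside the ring. In `C[CH2:6][OH:4]`, which is ethanol, C6-O4 drops to a single bond, C6 now bears the former H5 beside its own hydrogen and the methyl group, and O4 bears the former H3.

Electronic energies in the gas phase, barriers from the separated molecules; both levels on geometries from B3LYP-D3(BJ)/def2-SVP. 22.4 kcal/mol at B3LYP-D3(BJ)/def2-SVP, 32.0 kcal/mol at ωB97M-V/def2-TZVP: this step's barrier moves by +9.6 kcal/mol between the two. The 92 steps of its class computed alike show +9.1 kcal/mol in the median for that change, eight of ten between +8.6 kcal/mol and +9.9 kcal/mol: this step lies inside that span. What to allow for on a next step of this class computed alike: 0.8 kcal/mol around the barrier at B3LYP-D3(BJ)/def2-SVP with the class's median added, as in eight of ten or more of these steps. For this step the sum is 31.5 kcal/mol and the barrier at ωB97M-V/def2-TZVP 32.0 kcal/mol: 0.5 kcal/mol apart, within the allowance; taken as it is, the barrier at B3LYP-D3(BJ)/def2-SVP misses that at ωB97M-V/def2-TZVP by 9.6 kcal/mol; this step is one of the 92 steps counted.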